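Which bonds have to be made and broken in `C[N:7]([N:3]=O)[O:2][CH3:4]>>C[N:7]([N+:3](=O)[CH3:4])[O-:2]`, and what does the barrier of this step come to?

The bond to be made is C4-N3, and the bond to be broken is C4-O2. The steps of one class all share one pattern of changing bonds between the same elements; in this step a carbon-nitrogen bond forms and a carbon-oxygen bond breaks; the members are steps that start from one molecule, taken from two public data sets and computed anew. For the class it counts which bonds change and which of them share an atom, nothing else in the molecule; no member has more than 10 non-hydrogen atoms.

Let us go through your structures slowly, starting with the reactant. It is one neutral open-chain molecule. The nitrogen N7 has three neighbours: a methyl group, the oxygen O2 and the nitrogen N3. N3 and its terminal oxygen, joined by a double bond, form a nitroso group. O2 and the methyl carbon C4 form a methoxy group, and O2 has N7 as its other neighbour. C4 is the atom shared by both changing bonds, and it carries three hydrogens. The two atoms at the ends of the change, O2 and N3, are both neighbours of N7. Reactant and product contain the same atoms, and a single molecule stands on each side of the arrow.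

The product is new in two places. N3 has gained C4 as a neighbour and now bears a formal positive charge. O2 has N7 as its one remaining neighbour and now bears a formal negative charge.

In this class one molecule passes through the saddle point; level, geometries and harmonic frequencies: B3LYP-D3(BJ)/def2-SVP; an ideal gas, 298.15 K, 1 atm; barriers count from the minimum at the reactant end of the path. A Gibbs free energy of activation adds to the electronic barrier the changes in zero-point energy, thermal enthalpy and, times minus the temperature, entropy. This step's barrier is 49.3 kcal/mol in electronic energy and 48.8 kcal/mol in free energy: a correction of -0.5 kcal/mol. Four in five of 111 counted steps of the class show a correction from -2.4 kcal/mol to -0.5 kcal/mol, median -1.6 kcal/mol; this step's correction lies at the upper end of that range. To estimate a further step of this class, take 1.6 kcal/mol off its electronic barrier and expect to be within 1.1 kcal/mol, as for at least four in five counted steps. On this step the rule predicts 47.7 kcal/mol, the calculation finds 48.8 kcal/mol, 1.1 kcal/mol away, inside the margin.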